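`C[C@H:6]1[C:8](=O)[CH:4]=[C:5]1c1ccc(Cl)cc1`

A: How high is the climb that breaks C8-C6 in this ring? The step as drawn is `C[C@H:6]1[C:8](=O)[CH:4]=[C:5]1c1ccc(Cl)cc1>>C/[CH:6]=[C:5](/c1ccc(Cl)cc1)[CH:4]=[C:8]=O`.

B: Walk me through the left side.

A: It is a four-membered ring of C6, C8, C4 and C5. C8 carries the carbonyl oxygen. C6 carries a methyl group and a hydrogen, C4 carries a hydrogen, and C5 carries the chlorophenyl group. The ring double bond joins C4 and C5.

B: And the right side?

A: The chain is open. C8-C6 breaks, C8-C4 rises to a double bond, C4-C5 drops to a single bond, and C5-C6 rises to a double bond.

A: The step drawn here, read from left to right, is an electrocyclic ring opening of a cyclobutenone to a vinylketene.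

B: How far has the breaking bond stretched at the saddle point?

A: The calculation has C8-C6 at 1.57 Å at the reactant end of the path and C8-C6 at 2.11 Å at the transition state.

B: And how far has its bond order moved? What about the three neighbouring ring bonds?

A: Charges are IAO charges and bond orders are Wiberg bond orders in the IAO basis, at B3LYP-D3(BJ)/def2-SVP. C8-C6 stands at 58% of its change in bond order at the transition state, with a bond order of 0.41 for C8-C6. Its three neighbours show a bond order of 1.36 for C8-C4, a bond order of 1.29 for C5-C6 and a bond order of 1.32 for C4-C5.

B: Where does that place the saddle point on the path?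

A: The transition state is central, and along the path the bonds change in one stage.

B: Does charge move at the two ends of the breaking bond?

A: The carbonyl end shows a charge of 0.37 e on C8 at the reactant end of the path and a charge of 0.40 e on C8 at the transition state. The methyl-bearing end shows a charge of -0.15 e on C6 at the reactant end of the path and a charge of -0.21 e on C6 at the transition state.

B: Now the climb itself. How high is it, and how much does the functional matter?

A: Barriers are counted from the reactant at its lowest located minimum; unless something else is named they are given in electronic energy, in the gas phase, at ωB97M-V/def2-TZVP//B3LYP-D3(BJ)/def2-SVP. On the geometries optimised at B3LYP-D3(BJ)/def2-SVP, the saddle point's and those of the minima on both sides, the barrier in electronic energy above the reactant at its lowest located minimum in the gas phase comes to 28.4 kcal/mol at B3LYP-D3(BJ)/def2-SVP, 27.2 kcal/mol at B3LYP-D3(BJ)/def2-TZVP, 30.5 kcal/mol at M06-2X/def2-TZVP, 32.8 kcal/mol at ωB97X-D/6-311+G(d,p) and 31.3 kcal/mol at ωB97M-V/def2-TZVP.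

B: What happens to it in a continuum model?

A: The barrier, counted from the reactant at its lowest located minimum, rises by 2.4 kcal/mol on the way from the gas phase into the SMD (solvation model based on density) continuum model of acetonitrile, at B3LYP-D3(BJ)/def2-SVP, in electronic energy. The barrier, counted from the reactant at its lowest located minimum, rises by 1.4 kcal/mol on the way from the gas phase into the SMD (solvation model based on density) continuum model of toluene, at B3LYP-D3(BJ)/def2-SVP, in electronic energy.

B: Where does the step end?

A: It ends with a reaction energy of 1.5 kcal/mol at ωB97M-V/def2-TZVP//B3LYP-D3(BJ)/def2-SVP in the gas phase, in electronic energy, between the reactant and the product, each at its lowest located minimum.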